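`C[S:4]Cc1cccc(Cl)c1.C#C[CH2:5][Br:9]`

Start with what sits where. Sulfur S4 of the sulfide carries a methyl group and a benzyl group whose ring bears a chlorine. Carbon C5 of the other partner is a methylene group with bromine Br9 on one side and a terminal alkyne on the other. As drawn, the reaction is `C[S:4]Cc1cccc(Cl)c1.C#C[CH2:5][Br:9]>>C#C[CH2:5][S@+:4](C)Cc1cccc(Cl)c1.[Br-:9]`. The step drawn here, read from left to right, is a bimolecular alkylation of a sulfide by an alkyl halide to a sulfonium salt. One bond forms, S4-C5, and one breaks, C5-Br9. The alkyne and the ring have no bond on the list of changes. In the drawn product S4 bears three carbon groups and a formal positive charge, and Br9 stands alone as bromide.

From these structures one would expect S4 to attack C5 from the side opposite the bromine. The forecaster reasoned that two neutral partners would build up charge along the path, and that a polar medium would soften that cost without removing it. It thought that the triple bond next to C5 would help the transition state, which would lean the barrier toward the lower part of its range. It reasoned that the benzyl group and the ring chlorine would push the barrier back by a matching amount. The forecaster judged that the two bonds would change together in a single passage. The forecaster argued that making charged species from neutrals would cost energy overall, so the transition state should lie late. It expected no intermediate and a single transition state.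

Now to the calculation. Energies are given in electronic energy at B3LYP-D3(BJ)/ma-def2-SVP (with p functions on hydrogen) in a conductor-like polarizable continuum model of acetonitrile, unless something else is named, and a barrier is counted from the complex of the two partners; the geometries were optimised in that medium too. By bond order is meant the Wiberg bond order in the IAO basis.

The atoms to watch are S4 and Br9, each measured from C5: at 23% of the stretch of the path in which the bonds change the electronic energy at B3LYP-D3(BJ)/ma-def2-SVP (with p functions on hydrogen) in a conductor-like polarizable continuum model of acetonitrile is 9.6 kcal/mol above the complex of the two partners, with S4-C5 at 2.81 Å (bond order 0.12), C5-Br9 at 2.30 Å (0.71).

Where does the transition state lie? The transition state lies at 50% of the stretch of the path in which the bonds change. For the height of that point, the calculation gives a 22.4 kcal/mol barrier in electronic energy above the complex of the two partners at ωB97M-V/def2-TZVP//B3LYP-D3(BJ)/ma-def2-SVP (with p functions on hydrogen) in a conductor-like polarizable continuum model of acetonitrile. Beside it stands a 13.8 kcal/mol barrier in electronic energy above the complex of the two partners at B3LYP-D3(BJ)/ma-def2-SVP (with p functions on hydrogen) in a conductor-like polarizable continuum model of acetonitrile. The blind forecast of 19.0 kcal/mol for the barrier in electronic energy above the complex of the two partners at B3LYP-D3(BJ)/ma-def2-SVP (with p functions on hydrogen) in a conductor-like polarizable continuum model of acetonitrile was 5.2 kcal/mol too high. As for the position of the saddle point, the blind forecast that the transition state would be late does not hold: judged by how far the bond changes have come at the transition state, 48% on average (under 40% early, over 60% late), the transition state is central; the per cent of the stretch says where it lies on the way, which is another measure.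

Do the two bonds change together or one after the other? C5-Br9 is half changed at 43% of the stretch of the path in which the bonds change, and S4-C5 is half changed at 59% of that stretch. The blind forecast that the two bonds would change together along the path has the numbers leaning against it: they put C5-Br9 ahead of S4-C5, though not by enough on every measure for a firm call. Turning to the shape of the path, the forecast that the path would run in one stage holds: along the path the bonds change in one stage.

Past the saddle point, the bond to read is S4-C5, with C5-Br9 beside it. At 76% of the stretch of the path in which the bonds change the electronic energy at B3LYP-D3(BJ)/ma-def2-SVP (with p functions on hydrogen) in a conductor-like polarizable continuum model of acetonitrile is 9.0 kcal/mol above the complex of the two partners, with S4-C5 at 2.22 Å (bond order 0.67), C5-Br9 at 2.84 Å (0.14).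

The point at 76% of that stretch is not the path's end: its energy stands 15.4 kcal/mol above the minimum at the product end of the path. The calculation gives a reaction energy in electronic energy between the minima at the two ends of the path at B3LYP-D3(BJ)/ma-def2-SVP (with p functions on hydrogen) in a conductor-like polarizable continuum model of acetonitrile that comes to -6.4 kcal/mol. At this level and between these minima, the forecaster's guess that the step would cost energy overall does not hold.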